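What sits at the reacting atoms? You can read it off the drawing: `CC[C:2]#[N+:9][O-:7].CC[C:5](C)=[CH2:4]>>CC[C:2]1=[N:9][O:7][CH2:4][C@:5]1(C)CC`. The step drawn here, read from left to right, is a 1,3-dipolar cycloaddition of a nitrile oxide to an alkene. Take the left side, where you have two molecules. In the first, C2 carries an ethyl group and a triple bond to N9, and N9 carries O7; the drawing puts a formal positive charge on N9 and a formal negative charge on O7. In the second, C5 carries an ethyl group and a methyl group, and a double bond joins it to C4, a methylene end with two hydrogens. Which bonds form? Two of them: C2-C5 and O7-C4. And the multiple bonds? C5-C4 drops to a single bond, and C2-N9, drawn triple on the left, is drawn double on the right. What do you find in the product? You find a ring of five atoms, in the order C2, N9, O7, C4, C5, and no formal charges. C5 now has four different carbon groups around it, and you see it drawn with one definite configuration. Each barrier stands above the separated molecules; the geometries are those optimised in the gas phase, and a solvent model enters by single-point energies on them; the barriers told here are electronic energies, all at B3LYP-D3(BJ)/def2-SVP. In the gas phase this step's barrier is 13.2 kcal/mol; in a conductor-like polarizable continuum model of acetonitrile it is 14.8 kcal/mol; the shift with the change of medium is +1.6 kcal/mol. Across the 1,540 steps counted in this class, the same change of medium shifts the barrier by +1.6 kcal/mol in the median, and by +0.8 kcal/mol to +3.0 kcal/mol in eight of ten; this step belongs to those counted and lies within that span. For a further step that belongs to this class, to get the barrier in the conductor-like model of acetonitrile, add 1.6 kcal/mol to the one in the gas phase, plus or minus 1.4 kcal/mol (so far does the span reach from its median); such a margin leaves the continuum model's own error aside; the margin of this class is larger than half of its median shift (1.4 kcal/mol against 1.6 kcal/mol): in eight of ten counted steps the barrier shifts the same way, by +0.8 kcal/mol at one end and +3.0 kcal/mol at the other. Put to this step, the rule gives 13.2 kcal/mol plus 1.6 kcal/mol, or 14.8 kcal/mol: to the tenth the barrier computed in the conductor-like model of acetonitrile; had nothing been added, 1.6 kcal/mol would lie between the two.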